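Which bonds have to be made and broken in `C[C@:2]1(C2CCC2)[CH2:7][C:5](=O)[O:8]1>>C[C:2](C1CCC1)=[CH2:7].O=[C:5]=[O:8]`?

The step drawn here, read from left to right, is a loss of carbon dioxide from a beta-lactone ([2+2] cycloreversion to an alkene).

Two bonds break, C7-C5 and C2-O8. C7-C2 rises to a double bond and O8-C5 rises to a double bond, and these two are what is new on the product side. On the left stands `C[C@:2]1(C2CCC2)[CH2:7][C:5](=O)[O:8]1`, a lactone whose four-membered ring is made of C2, C7, C5 and O8. C5 is the carbonyl carbon of that ring: it bears a doubly bonded oxygen outside the ring and is tied to O8, the ring oxygen, and to C7. C7 is a methylene group with two hydrogens. C2 is drawn as a stereocentre, and besides C7 and O8 it carries a methyl group and a cyclobutyl ring. On the right stand two molecules. `[CH2:7]=[C:2](C)C1CCC1` is an alkene whose double bond joins C2 to the methylene end C7, with the methyl group and the cyclobutyl ring on C2; it has no stereocentre. `O=[C:5]=[O:8]` is carbon dioxide, in which C5 stands between O8 and its former carbonyl oxygen, with a double bond to each.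

The geometries come from B3LYP-D3(BJ)/def2-SVP and stay the same at both levels; a reaction energy is the difference between the separate, relaxed molecules of the two sides; all energies are electronic energies in the gas phase. From B3LYP-D3(BJ)/def2-SVP to B3LYP-D3(BJ)/def2-TZVP this step's reaction energy goes from -4.8 kcal/mol to -10.8 kcal/mol, a shift of -6.0 kcal/mol. Over 172 counted steps of this class, the same change of level shifts the reaction energy by -6.0 kcal/mol in the median, by -6.7 kcal/mol to -5.1 kcal/mol in eight of ten; this step is among those counted and lies inside that span. Given a further step of the class, its reaction energy at B3LYP-D3(BJ)/def2-SVP less 6.0 kcal/mol stands for the one at B3LYP-D3(BJ)/def2-TZVP, give or take 0.9 kcal/mol, as far as that span reaches from the median; what the margin covers is the shift's spread among the counted steps, not the error of either level. Worked on this step, -4.8 kcal/mol less 6.0 kcal/mol makes -10.8 kcal/mol: the value at B3LYP-D3(BJ)/def2-TZVP, to the tenth.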